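Four groups sit on the reacting atoms, and all four can be read straight off the drawing: `C[N-:8][N+:4]#[C:1]C(F)(F)F.CS[C:9]#[C:2]C>>CS[c:9]1[c:1](C(F)(F)F)[n:4][n:8](C)[c:2]1C`. The step drawn here, read from left to right, is a 1,3-dipolar cycloaddition of a nitrile imine to an alkyne.

Now the groups, one atom at a time. In the nitrile imine `C[N-:8][N+:4]#[C:1]C(F)(F)F` the reacting atoms run in a chain: C1, N4, N8. C1 is the carbon end, tied to N4 by a triple bond, and it bears a trifluoromethyl group, so the three fluorines stand one carbon away from C1. N4 is the middle atom: it bears no group and carries the formal plus charge. N8 is the nitrogen end: it carries the formal minus charge and bears a methyl group.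

In the alkyne `CS[C:9]#[C:2]C` the reacting atoms are the two triple-bonded carbons. C9 bears a methylthio group, attached through sulfur, so the sulfur stands directly on a reacting atom. C2 bears a plain methyl group.

The labels tell me which ends meet. C1-C9 forms, a new carbon-carbon bond, and N8-C2 forms, a new carbon-nitrogen bond. That makes two new bonds, and they join the two ends of the chain to the two alkyne carbons, so a ring closes.

The product `CS[c:9]1[c:1](C(F)(F)F)[n:4][n:8](C)[c:2]1C` has a five-membered ring made of C1, N4, N8, C2 and C9, with the two nitrogens adjacent. All four groups stay on the atoms that bore them in the reactants. The trifluoromethyl carbon C1 now stands beside the sulfur-bearing C9, and the methyl on N8 stands beside the methyl-bearing C2. The drawn product has no formal charges.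

Nothing is broken outright: every pair of atoms joined in the reactants is still joined in the product. C1-N4 and C9-C2 are drawn as triple bonds in the reactants and as ring bonds in the product.

At the saddle point the reacting atoms C1, N4, N8, C2 and C9 form a ring of five atoms. The path runs from that saddle point down to both ends, to the two partners on one side and to the product on the other.

A bond's progress is the share made of its change in Wiberg bond order from end to end of the path; the energies, electronic, in the gas phase, at B3LYP-D3(BJ)/def2-SVP, count from the complex of the two partners. The step has a barrier of 12.0 kcal/mol and a reaction energy of -108.6 kcal/mol. The saddle point has C1-C9 at 2.37 Å (bond order 0.21) and N8-C2 at 2.42 Å (bond order 0.18). 15%: so far, on the mean, the two forming bonds have come at the saddle point; over 149 steps of the class, computed alike, the median is 15%, and the middle eight tenths run from 13% to 17%: this step lies inside that span. Halved at the median of their reaction energies, -107.9 kcal/mol, these steps show a median of 14% at the saddle points of the more downhill half and of 16% in the other half: in this class the two halves do not part clearly; this step is of the more downhill half. Three classes computed alike, in the order of their median reaction energies, each with that median and with the median of how far the bonds have come at its saddle points: this step's class, 149 steps: -107.9 kcal/mol, 15%; a hetero-Diels-Alder reaction of a diene with a heterodienophile, 614 steps: -15.4 kcal/mol, 43%; a [2+2] cycloreversion of a beta-lactone to a ketene and a carbonyl compound, 143 steps: +25.4 kcal/mol, 62%.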